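What is the barrier of the step `[CH:5]#[N+:7][CH2-:6].FC(F)[C:4]1=[CH:2]CCCC1>>FC(F)[C@:4]12CCCC[C@H:2]1[CH2:6][N:7]=[CH:5]2`, and in how many correct forms can that one saddle point be quoted?

Two bonds form, C5-C4 and C6-C2, C4-C2 drops to a single bond, and C5-N7 drops from a triple to a double bond. C5 and C6 are the two carbon ends of the chain through N7, and C4 and C2 are the alkene carbons of the six-membered ring, with the difluoromethyl group on C4. The product holds a five-membered ring fused to the six-membered ring. As drawn, from left to right, this step is a 1,3-dipolar cycloaddition of a nitrile ylide to an alkene.

Three questions stay open. How high does the saddle point stand above the separated molecules? What happens to that height when one kind of energy replaces another? What happens to it when other levels of theory are applied to the same geometries?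

The setting, unless another is named: electronic energy, ωB97M-V/def2-TZVP//B3LYP-D3(BJ)/def2-SVP, the gas phase, with a barrier measured from the separated molecules. For the bare electronic energy, the calculation gives a barrier of 10.4 kcal/mol in electronic energy above the separated molecules at ωB97M-V/def2-TZVP//B3LYP-D3(BJ)/def2-SVP in the gas phase.

Zero-point energy is the first term to enter, and the computed value is then a barrier of 11.8 kcal/mol in electronic energy with zero-point energy above the separated molecules at ωB97M-V/def2-TZVP//B3LYP-D3(BJ)/def2-SVP in the gas phase. For comparison, at B3LYP-D3(BJ)/def2-SVP in the gas phase, electronic energy with zero-point energy in place of electronic energy raises the barrier, counted from the separated molecules, by 1.4 kcal/mol. Enthalpy is the next kind of energy, and here the step has a barrier of 11.1 kcal/mol in enthalpy above the separated molecules at ωB97M-V/def2-TZVP//B3LYP-D3(BJ)/def2-SVP in the gas phase. At B3LYP-D3(BJ)/def2-SVP in the gas phase, enthalpy in place of electronic energy moves the barrier, counted from the separated molecules, by 0.7 kcal/mol: the two values count as about the same.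

The free energy of activation is the difference in Gibbs free energy between the transition state and the reactants in their standard state, that is, the enthalpy of activation minus the temperature times the entropy of activation.

The harmonic treatment yields a barrier of 23.8 kcal/mol in free energy (harmonic, 1 atm) above the separated molecules at ωB97M-V/def2-TZVP//B3LYP-D3(BJ)/def2-SVP in the gas phase. For comparison, at B3LYP-D3(BJ)/def2-SVP in the gas phase, free energy (harmonic, 1 atm) in place of electronic energy raises the barrier, counted from the separated molecules, by 13.4 kcal/mol. The low modes come next, and their separate treatment yields a barrier of 24.2 kcal/mol in free energy (low modes after Grimme, 1 atm) above the separated molecules at ωB97M-V/def2-TZVP//B3LYP-D3(BJ)/def2-SVP in the gas phase. The final choice is the standard state, and the harmonic treatment then arrives at a barrier of 21.9 kcal/mol in free energy (harmonic, 1 M) above the separated molecules at ωB97M-V/def2-TZVP//B3LYP-D3(BJ)/def2-SVP in the gas phase. With the low modes treated as before, the step has a barrier of 22.3 kcal/mol in free energy (low modes after Grimme, 1 M) above the separated molecules at ωB97M-V/def2-TZVP//B3LYP-D3(BJ)/def2-SVP in the gas phase.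

Now the level of theory, on unchanged geometries. The barrier in electronic energy above the separated molecules in the gas phase, always with the saddle point and the minima on both sides as optimised at B3LYP-D3(BJ)/def2-SVP, comes to 7.1 kcal/mol at B3LYP-D3(BJ)/def2-SVP, 5.8 kcal/mol at B3LYP-D3(BJ)/6-31G(d), 9.6 kcal/mol at ωB97X-D/def2-SVP and 10.4 kcal/mol at ωB97M-V/def2-TZVP. Taken singly, set against B3LYP-D3(BJ)/def2-SVP, B3LYP-D3(BJ)/6-31G(d)//B3LYP-D3(BJ)/def2-SVP lowers the barrier, counted from the separated molecules, by 1.3 kcal/mol; both barriers are in electronic energy in the gas phase. Likewise, set against B3LYP-D3(BJ)/def2-SVP, ωB97X-D/def2-SVP//B3LYP-D3(BJ)/def2-SVP raises the barrier, counted from the separated molecules, by 2.5 kcal/mol; both barriers are in electronic energy in the gas phase.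

Where does the step lead? The step shows a -61.0 kcal/mol reaction energy in electronic energy between the minima at the two ends of the path at B3LYP-D3(BJ)/def2-SVP in the gas phase. The step shows a -68.6 kcal/mol reaction energy in electronic energy between the minima at the two ends of the path at ωB97M-V/def2-TZVP//B3LYP-D3(BJ)/def2-SVP in the gas phase.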